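Reading a scheme like this one, I look at what hangs where before anything else. The step as drawn is `Clc1ccc[c:4]2c1[c:8]([C:10](=[O:1])[O-:6])[n:5][o:9]2>>[O:1]=[C:10]=[O:6].Clc1ccc[c:4]([O-:9])c1[C:8]#[N:5]`. On the left stands a bicyclic anion: a five-membered ring fused to a benzene ring, and the benzene ring carries one chlorine. C8 carries the carboxylate group, made up of C10 with O1 and O6, and O6 has the negative charge as drawn. N5 sits next to C8 in the ring, O9 sits next to N5, and O9 is bonded to C4 of the benzene ring. The chlorine stands on the benzene carbon next to the fusion carbon that holds C8. Counting along the bonds, the chlorine-bearing carbon, the fusion carbon, C8 and C10 form an unbroken chain.

On the right there are two molecules. One is carbon dioxide, built from C10, O1 and O6. The other keeps the benzene ring with its chlorine; O9 stands on C4 with the negative charge, and C8 and N5 make up a cyano group on what was the fusion carbon. Comparing the two sides, two bonds break, C10-C8 and N5-O9. Breaking N5-O9 opens the ring, and breaking C10-C8 frees the carbon dioxide.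

As drawn, from left to right, this step is a Kemp decarboxylation, in which a 1,2-benzisoxazole-3-carboxylate loses carbon dioxide in one step as the N-O bond breaks.

What the drawing leaves open is how high the climb is, where the transition state stands on the path and how far the bond changes have come there. Barriers are counted from the minimum at the reactant end of the path; unless something else is named they are given in electronic energy, in a conductor-like polarizable continuum model of acetonitrile, at B3LYP-D3(BJ)/ma-def2-SVP (with p functions on hydrogen); the geometries were optimised in that medium too. Bond orders are Wiberg bond orders in the IAO basis and charges are IAO charges.

Take the two bonds C10-C8 and N5-O9: at 1% of the stretch of the path in which the bonds change the electronic energy at B3LYP-D3(BJ)/ma-def2-SVP (with p functions on hydrogen) in a conductor-like polarizable continuum model of acetonitrile is 4.0 kcal/mol above the minimum at the reactant end of the path, with C10-C8 at 1.59 Å (bond order 0.85), N5-O9 at 1.52 Å (0.94).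

How high is the top of the path? The calculation gives a 20.3 kcal/mol barrier in electronic energy above the minimum at the reactant end of the path at B3LYP-D3(BJ)/ma-def2-SVP (with p functions on hydrogen) in a conductor-like polarizable continuum model of acetonitrile, and beside it stands a 26.4 kcal/mol barrier in electronic energy above the minimum at the reactant end of the path at ωB97M-V/def2-TZVP//B3LYP-D3(BJ)/ma-def2-SVP (with p functions on hydrogen) in a conductor-like polarizable continuum model of acetonitrile.

Where does the transition state lie? The transition state lies at 51% of the stretch of the path in which the bonds change.

How far have the bond changes come there? Judged by how far the bond changes have come at the transition state, 55% on average (under 40% early, over 60% late), the transition state is central; the per cent of the stretch says where it lies on the way, which is another measure. The path has a single stage.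

Look again at C10-C8 and N5-O9: at 96% of the stretch of the path in which the bonds change the electronic energy at B3LYP-D3(BJ)/ma-def2-SVP (with p functions on hydrogen) in a conductor-like polarizable continuum model of acetonitrile is 5.0 kcal/mol above the minimum at the reactant end of the path, with C10-C8 at 2.29 Å (bond order 0.08), N5-O9 at 2.43 Å (0.06).

At 96% of that stretch the path is not yet at its end: the energy there lies 31.1 kcal/mol above the minimum at the product end of the path. The step has a reaction energy in electronic energy between the minima at the two ends of the path at B3LYP-D3(BJ)/ma-def2-SVP (with p functions on hydrogen) in a conductor-like polarizable continuum model of acetonitrile that comes to -26.1 kcal/mol.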